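`C[N-:8][N+:5]#[C:1]C1CCC1.N#CC[N:9]=[CH2:3]`

Five atoms make up the ring in which the bonds change: C1, N5, N8, C3 and N9, as drawn in `C[N-:8][N+:5]#[C:1]C1CCC1.N#CC[N:9]=[CH2:3]>>C[N:8]1[N:5]=[C:1](C2CCC2)[N:9](CC#N)[CH2:3]1`. As drawn, from left to right, this step is a 1,3-dipolar cycloaddition of a nitrile imine to an imine. Partner A is `C[N-:8][N+:5]#[C:1]C1CCC1`, which bears C1, N5 and N8, and partner B is `[CH2:3]=[N:9]CC#N`, which bears C3 and N9. In partner A, N8 carries a methyl group and a formal negative charge, N5 carries a formal positive charge, and C1 carries a cyclobutyl group. In partner B, C3 is a methylene end and N9 carries a cyanomethyl group. Two bonds form, C1-N9 and N8-C3, and they close the ring. N9-C3 drops to a single bond, and C1-N5, drawn triple in partner A, is drawn double in the product.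

Several questions stay open. How long are the two forming bonds at the saddle point? How far has each come, and does the path run through one stage or several? Which partner gives up electrons, and what does each pay to reach its shape?

The optimised saddle point has a single imaginary frequency of 262i cm-1, and its forming bonds span 2.34 Å for C1-N9 and 2.20 Å for N8-C3 at the transition state. Here the bond orders are of Wiberg's kind, in the IAO basis and the charges are IAO charges, at B3LYP-D3(BJ)/def2-SVP. The new bonds carry a C1-N9 bond order of 0.20 at the transition state and an N8-C3 bond order of 0.29. On average the two forming bonds stand at 23% of their change in bond order, with a synchronicity of 0.81 at the transition state. The bonds already present in the ring show a C1-N5 bond order of 2.15 at the transition state, an N9-C3 bond order of 1.68 and an N8-N5 bond order of 1.37. The transition state is early, and along the path the bonds change in one stage.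

Which way does charge move? Partner A has given up 0.15 e of charge at the transition state, and partner B has taken up 0.15 e of charge at the transition state.

Energies enter here, and unless something else is named, an energy here is an electronic energy with zero-point energy at ωB97M-V/def2-TZVP on geometries from B3LYP-D3(BJ)/def2-SVP in the gas phase and a barrier is counted from the complex of the two partners. What does it cost to bend each partner into shape? The electronic distortion energy of partner B at B3LYP-D3(BJ)/def2-SVP in the gas phase, 6.2 kcal/mol, is smaller than that of partner A, 11.4 kcal/mol. Opposite these costs stands an electronic interaction energy of -17.9 kcal/mol between the two distorted partners at the transition state at B3LYP-D3(BJ)/def2-SVP in the gas phase.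

How high is the barrier? The calculation gives a barrier of 10.5 kcal/mol at ωB97M-V/def2-TZVP//B3LYP-D3(BJ)/def2-SVP in the gas phase, in electronic energy with zero-point energy, above the complex of the two partners. Where does the step end? The path closes with a -54.2 kcal/mol reaction energy at ωB97M-V/def2-TZVP//B3LYP-D3(BJ)/def2-SVP in the gas phase, in electronic energy with zero-point energy, between the minima at the two ends of the path.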